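Which groups sit on the reacting atoms of `Clc1ccc([C:11](=[CH2:3])/[CH:10]=[CH:9]\[CH:7]=[CH:5]/[CH3:1])cc1>>Clc1ccc(/[C:11]([CH3:3])=[CH:10]/[CH:9]=[CH:7]\[CH:5]=[CH2:1])cc1`? C1 is a methyl carbon at one end of the chain, bonded to C5. C3 is a methylene end, bonded to C11, and C11 carries the para-chlorophenyl ring. H1 has to travel from C1 to C3: H1-C1 breaks and H1-C3 forms. Along the chain, C1-C5, C7-C9 and C10-C11 rise to double bonds and C5-C7, C9-C10 and C11-C3 drop to single bonds.

As drawn, from left to right, this step is a [1,7]-sigmatropic hydrogen shift.

What could be said of its height from the drawing alone? The forecaster reasoned that the shift would be concerted and antarafacial. The forecaster pictured the chain curling into a helix that would bring C1 and C3 close enough for H1 to bridge them. It reasoned that the long transition state would accommodate this geometry easily. The forecaster expected the aryl group on C11 to stabilise that transition state slightly, and it judged the chlorine nearly neutral. For the two ends, the forecaster reasoned that the double bond at C11 would become trisubstituted. It expected the chain end to become a monosubstituted vinyl group, and it judged that the gain at C11 would slightly outweigh that loss. It thought the new cis relationships would cost a little. Overall the forecaster expected a small release of energy.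

A height needs a zero and a kind of energy before it can be tested. What follows is electronic energy at ωB97M-V/def2-TZVP on geometries from B3LYP-D3(BJ)/def2-SVP in the gas phase wherever nothing else is named, with each barrier counted from the reactant at its lowest located minimum. The saddle point then stands at a 25.5 kcal/mol barrier in electronic energy above the reactant at its lowest located minimum at ωB97M-V/def2-TZVP//B3LYP-D3(BJ)/def2-SVP in the gas phase. The blind forecast of 24.0 kcal/mol for the barrier in electronic energy above the reactant at its lowest located minimum at ωB97M-V/def2-TZVP//B3LYP-D3(BJ)/def2-SVP in the gas phase was 1.5 kcal/mol too low, which counts as a hit.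

Is bare electronic energy the right measure, though? Zero-point energy is the vibrational energy that a molecule keeps even in its lowest state. Going from electronic energy to electronic energy with zero-point energy at B3LYP-D3(BJ)/def2-SVP in the gas phase lowers the barrier, counted from the reactant at its lowest located minimum, by 2.3 kcal/mol. The calculation arrives at a 23.2 kcal/mol barrier in electronic energy with zero-point energy above the reactant at its lowest located minimum at ωB97M-V/def2-TZVP//B3LYP-D3(BJ)/def2-SVP in the gas phase. Enthalpy is the next kind of energy to ask about, and there the calculation places a 22.2 kcal/mol barrier in enthalpy above the reactant at its lowest located minimum at ωB97M-V/def2-TZVP//B3LYP-D3(BJ)/def2-SVP in the gas phase.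

And free energy? The harmonic treatment yields a 25.2 kcal/mol barrier in free energy (harmonic, 1 atm) above the reactant at its lowest located minimum at ωB97M-V/def2-TZVP//B3LYP-D3(BJ)/def2-SVP in the gas phase. The low modes can be handled another way, which yields a 24.6 kcal/mol barrier in free energy (low modes after Grimme, 1 atm) above the reactant at its lowest located minimum at ωB97M-V/def2-TZVP//B3LYP-D3(BJ)/def2-SVP in the gas phase. The standard state remains to be checked, and the harmonic treatment there gives a 25.2 kcal/mol barrier in free energy (harmonic, 1 M) above the reactant at its lowest located minimum at ωB97M-V/def2-TZVP//B3LYP-D3(BJ)/def2-SVP in the gas phase. The Grimme treatment of that state gives a 24.6 kcal/mol barrier in free energy (low modes after Grimme, 1 M) above the reactant at its lowest located minimum at ωB97M-V/def2-TZVP//B3LYP-D3(BJ)/def2-SVP in the gas phase.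

Every barrier so far has counted from the same zero. The minimum at the reactant end of the path is a starting point of its own, and from it the calculation finds a 23.5 kcal/mol barrier in electronic energy above the minimum at the reactant end of the path at ωB97M-V/def2-TZVP//B3LYP-D3(BJ)/def2-SVP in the gas phase.

Where does the step lead? The step ends at a reaction energy in electronic energy between the minima at the two ends of the path at ωB97M-V/def2-TZVP//B3LYP-D3(BJ)/def2-SVP in the gas phase that comes to 1.4 kcal/mol. The calculation also has a reaction energy in electronic energy between the minima at the two ends of the path at B3LYP-D3(BJ)/def2-SVP in the gas phase that comes to 0.3 kcal/mol. The step shows a reaction energy in electronic energy between the separate, relaxed molecules of the two sides at ωB97M-V/def2-TZVP//B3LYP-D3(BJ)/def2-SVP in the gas phase that comes to -2.3 kcal/mol. The blind forecast of -2.0 kcal/mol for the reaction energy in electronic energy between the separate, relaxed molecules of the two sides at ωB97M-V/def2-TZVP//B3LYP-D3(BJ)/def2-SVP in the gas phase was 0.3 kcal/mol too high, which counts as a hit.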